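What barrier does carbon monoxide meet on its way into this ring, and what can I take from it for a next step of the same kind?

Let us read the drawing first, `[C-:8]#[O+:3].[H]/N=[C:1]1/C(C)N[N:5]1C>>[H]/N=[C:1]1/C(C)N[N:5](C)[C:8]1=[O:3]`: C1 carries an exocyclic imine group whose nitrogen bears hydrogen, N5 carries a methyl group, and the ring carbon next to C1 bears hydrogen and a methyl group. A class here gathers steps in which the same bonds change; in this step a carbon-carbon bond forms, a carbon-nitrogen bond forms, a carbon-nitrogen bond breaks and a carbon-oxygen triple bond becomes a double bond; its fellow members are steps that start from two molecules, from a public data set, recomputed here. The class takes in which changing bonds share an atom and leaves out all else in a structure; in size the members go up to 10 non-hydrogen atoms.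

One molecule is carbon monoxide, with C8 and O3 joined by a triple bond, the formal negative charge on C8 and the formal positive charge on O3. The other is a four-membered ring made of C1, N5, a nitrogen bearing hydrogen and the methyl-bearing carbon, in which N5 is bonded to C1 and to that ring nitrogen. C8 is the atom that both new bonds share: C8-C1 forms, N5-C8 forms, and N5-C1 breaks, so C8 comes to stand between two atoms that were neighbours in the ring. At the saddle point C1, N5 and C8 form a three-membered ring, with O3 outside it. What is new in the product is a five-membered ring, in which C8 is a carbonyl carbon bearing O3, C1 bears C8 in place of N5, and N5 bears C8 in place of C1.

Geometries from B3LYP-D3(BJ)/def2-SVP; on them electronic energies in the gas phase, barriers from the separated molecules. The barrier of this step: 59.3 kcal/mol at M06-2X/def2-TZVP; 60.4 kcal/mol at ωB97M-V/def2-TZVP; the move, +1.1 kcal/mol. In its class, 68 steps computed alike, the same change comes to +0.5 kcal/mol in the median and to between -0.4 kcal/mol and +1.3 kcal/mol in eight of ten: this step lies inside that span. In the median the class hardly moves, by +0.5 kcal/mol: what matters is the allowance; for a next step of this class computed alike, add the class's median to its barrier at M06-2X/def2-TZVP and allow 0.9 kcal/mol either way for the barrier at ωB97M-V/def2-TZVP: it held in eight of ten or more of these steps. Taken as it is, this step's barrier at M06-2X/def2-TZVP misses the one at ωB97M-V/def2-TZVP by 1.1 kcal/mol; once the median is added the distance is 0.6 kcal/mol (the sum: 59.8 kcal/mol): within the allowance. The 68 steps counted include this step.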